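`C[C:8](C)=[C:9]=O.C[Si](C)(C)[C:5]#[CH:1]`

Start with what sits on the reacting atoms. In one molecule, C8 carries two methyl groups and is double-bonded to C9, and C9 carries the oxygen. In the other, C5 carries the trimethylsilyl group and C1 carries a hydrogen, with a triple bond between those two carbons. The reaction as drawn is `C[C:8](C)=[C:9]=O.C[Si](C)(C)[C:5]#[CH:1]>>C[Si](C)(C)[C:5]1=[CH:1][C:9](=O)[C:8]1(C)C`. The step drawn here, read from left to right, is a [2+2] cycloaddition of a ketene with an alkyne to a cyclobutenone. C8-C5 and C9-C1 are the new bonds. The drawn product holds a four-membered ring. C8-C9 drops to a single bond, and C1-C5 goes from triple on the left to double on the right.

From these structures the forecaster reasoned that C9 would be the electrophilic centre and that C1 would be the more nucleophilic carbon. The first real bonding contact should therefore fall between C9 and C1. The silyl-bearing C5 was expected to reach C8 only later, after the C9-C1 contact had formed. The forecaster expected a path in one stage, with a single transition state and no hidden intermediate. For the height of the barrier, the forecaster judged the dimethyl-substituted partner to be somewhat deactivated and the silyl group to help slightly. Weighing the leading bond against the lagging one, the forecaster concluded that the transition state would be central.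

Now for the path itself. Barriers are counted from the complex of the two partners; unless something else is named they are given in electronic energy, in the gas phase, at B3LYP-D3(BJ)/def2-SVP. By bond order is meant the Wiberg bond order in the IAO basis, by charge the IAO charge.

Where on the stretch does the transition state lie? The transition state lies at 21% of the stretch of the path in which the bonds change. For C8-C5 and C9-C1, at 21% of the stretch of the path in which the bonds change the electronic energy at B3LYP-D3(BJ)/def2-SVP in the gas phase is 22.0 kcal/mol above the complex of the two partners, with C8-C5 at 2.83 Å (bond order 0.15), C9-C1 at 1.76 Å (0.53). At the transition state, C9-C1 is further along than C8-C5.

Do the two new bonds change together or one after the other? The blind forecast that C9-C1 would change before C8-C5 along the path holds: along the path C8-C5 lags behind C9-C1. C9-C1 is half changed at 20% of the stretch of the path in which the bonds change, and C8-C5 is half changed at 64% of that stretch.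

How far have the bond changes come at the transition state? The blind forecast that the transition state would be central does not hold: judged by how far the bond changes have come at the transition state, 34% on average (under 40% early, over 60% late), the transition state is early; the per cent of the stretch says where it lies on the way, which is another measure.

In the calculation the climb comes out as a barrier in electronic energy above the complex of the two partners at ωB97M-V/def2-TZVP//B3LYP-D3(BJ)/def2-SVP in the gas phase that comes to 27.3 kcal/mol, beside a barrier in electronic energy above the complex of the two partners at B3LYP-D3(BJ)/def2-SVP in the gas phase that comes to 22.0 kcal/mol. The blind forecast of 24.0 kcal/mol for the barrier in electronic energy above the complex of the two partners at B3LYP-D3(BJ)/def2-SVP in the gas phase lies 2.0 kcal/mol over the calculated value and counts as a hit.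

Turning to C8-C5 and C9-C1 once more, at 99% of the stretch of the path in which the bonds change the electronic energy at B3LYP-D3(BJ)/def2-SVP in the gas phase is 9.8 kcal/mol below the complex of the two partners, with C8-C5 at 1.68 Å (bond order 0.87), C9-C1 at 1.49 Å (1.01). The point at 99% of that stretch is not the path's end: its energy stands 25.0 kcal/mol above the minimum at the product end of the path. The calculation gives a reaction energy of -34.8 kcal/mol in electronic energy between the minima at the two ends of the path at B3LYP-D3(BJ)/def2-SVP in the gas phase. The blind forecast that the path would run in one stage holds: the path runs in one stage.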